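Of the two new bonds in this step, which one gets going first, and how high is the climb to get there?

Start from the drawing: `O=[C:7]=[C:6](F)F.FC(F)[C:2]#[C:1]C(F)(F)F>>O=[C:7]1[C:6](F)(F)[C:1](C(F)(F)F)=[C:2]1C(F)F`. The step drawn here, read from left to right, is a [2+2] cycloaddition of a ketene with an alkyne to a cyclobutenone. Partner A is `O=[C:7]=[C:6](F)F`, which bears C6 and C7, and partner B is `FC(F)[C:2]#[C:1]C(F)(F)F`, which bears C1 and C2.

Read the atoms. C7 carries the oxygen and is double-bonded to C6, and C6 carries two fluorines. C1 and C2 are the triply bonded pair: C1 bears the trifluoromethyl group and C2 the difluoromethyl group. Two bonds form, C6-C1 and C7-C2, and in the product they close a four-membered ring. As drawn, C6-C7 drops to a single bond and C2-C1 drops to a double bond. C7 keeps its oxygen as the ring carbonyl, and C6 keeps both fluorines.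

Open questions. Do the two new bonds grow evenly, or does one run ahead? Which partner hands electrons to which? What does it cost to bend each molecule into shape?

Conventions for the bonds: the charges are IAO charges and the bond orders are of Wiberg's kind, in the IAO basis, at B3LYP-D3(BJ)/def2-SVP. The saddle point has C6-C1 at 2.82 Å and C7-C2 at 1.97 Å at the transition state. In bond order, that comes with a C6-C1 bond order of 0.10 and a C7-C2 bond order of 0.33. On average the two forming bonds stand at 22% of their change in bond order. Where between reactant and product does this point lie? The transition state is early. As for the sequence, along the path C7-C2 changes before C6-C1. The path runs in two stages through a single transition state, with no minimum between them. For reference, the finished ring has a C6-C1 distance of 1.53 Å at the product end of the path and a C7-C2 distance of 1.51 Å.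

Now the direction of electron flow. Two orbital gaps frame the question, one for each pairing: the gap from the HOMO of partner A to the LUMO of partner B at B3LYP-D3(BJ)/def2-SVP, 5.5 eV, is smaller than the gap from the HOMO of partner B to the LUMO of partner A at B3LYP-D3(BJ)/def2-SVP, 6.5 eV. At the saddle point, partner A has taken up 0.10 e of charge at the transition state, and partner B has given up 0.10 e of charge at the transition state. Look at C7: the path starts with 0.33 e on C7 at the reactant end of the path and then has 0.26 e on C7 at the transition state.

Next, the energies. Here the level is ωB97M-V/def2-TZVP//B3LYP-D3(BJ)/def2-SVP in the gas phase, energies are told in free energy (low modes after Grimme, 1 M) and a barrier is measured from the separated molecules, save where something else is named. What does the bending cost each partner? The electronic distortion energy of partner A at B3LYP-D3(BJ)/def2-SVP in the gas phase, 12.4 kcal/mol, is larger than that of partner B, 3.8 kcal/mol. On the other side of the ledger stands an electronic interaction energy of -9.4 kcal/mol between the two distorted partners at the transition state at B3LYP-D3(BJ)/def2-SVP in the gas phase.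

So how high is the climb? The calculation gives a 24.7 kcal/mol barrier at ωB97M-V/def2-TZVP//B3LYP-D3(BJ)/def2-SVP in the gas phase, in free energy (low modes after Grimme, 1 M), above the separated molecules.

And where does the step end? Computed, it ends with a reaction energy of -57.0 kcal/mol at ωB97M-V/def2-TZVP//B3LYP-D3(BJ)/def2-SVP in the gas phase, in free energy (low modes after Grimme, 1 M), between the separate, relaxed molecules of the two sides.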